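`C[N+:9](=[CH2:8])[CH2-:3].c1cncc([C:2]#[CH:5])c1>>C[N:9]1[CH2:8][CH:5]=[C:2](c2cccnc2)[CH2:3]1`

`C[N+:9](=[CH2:8])[CH2-:3].CO[C:2]#[CH:5]>>CO[C:2]1=[CH:5][CH2:8][N:9](C)[CH2:3]1`

Taken from left to right as drawn, the one reaction is a 1,3-dipolar cycloaddition of an azomethine ylide to an alkyne and so is the other.

Both reactions share one partner on the left-hand side, the azomethine ylide, in which N9 carries a methyl group and a formal positive charge, is double-bonded to the methylene carbon C8, and is singly bonded to C3, which carries a formal negative charge. Both also have an alkyne as second partner, its triple bond joining C2 to C5, with a hydrogen on C5. The right-hand side of the 3-pyridyl member is one neutral molecule, as is that of the methoxy member: a ring of five atoms, running N9, C8, C5, C2, C3 and back to N9. Two bonds form, for both members alike: C8-C5 and C3-C2. The bond C8-N9 drops to a single bond, and C5-C2, triple on the left-hand side, stands as the double bond of the ring on the right-hand side. No connection between atoms is lost, and the two formal charges are gone. The one group that is changed stands on C2. In the 3-pyridyl member a ring carbon of the pyridine is bonded to C2; in the methoxy member the oxygen of the methoxy group is. On each side the group sits directly on C2, an atom with bonds that change.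

The level B3LYP-D3(BJ)/def2-SVP and the gas phase are common to the four reaction energies; one definition serves both members: right-hand side less left-hand side, taken between the separate, relaxed molecules of the two sides; which member has the lower, that is the more negative, reaction energy is said only for differences above 1.0 kcal/mol; the same structures, optimised at B3LYP-D3(BJ)/def2-SVP, are used for both kinds of energy, and the harmonic frequencies come from that level; a molecule's zero-point-corrected energy takes in, beside the electronic energy, the energy that its harmonic vibrations keep at absolute zero.

In electronic energy, -86.5 kcal/mol is computed as the reaction energy of the 3-pyridyl member, -95.9 kcal/mol as that of the methoxy member, so that the methoxy member lies 9.4 kcal/mol lower.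

The reaction energies in the zero-point-corrected energy are -80.9 kcal/mol (the 3-pyridyl member) and -89.9 kcal/mol (the methoxy member): the methoxy member is lower in reaction energy by 9.0 kcal/mol.

The methoxy member's reaction energy less the 3-pyridyl member's equals the energy of an exchange on paper, in which the methoxy member's reaction runs forwards and the 3-pyridyl member's backwards.

The shifts from electronic energy to the zero-point-corrected energy are +5.6 kcal/mol (the 3-pyridyl member) and +6.0 kcal/mol (the methoxy member); the difference was -9.4 kcal/mol and becomes -9.0 kcal/mol: a change of 0.4 kcal/mol.

For 545 pairs from 374 reactions of the class, a reaction energy shifts by 4.8 kcal/mol in the median, a difference by 0.3 kcal/mol (sizes only); eight in ten differences change by 0.7 kcal/mol at most; a lower member can be named in electronic energy in 468 pairs: in the zero-point-corrected energy the same member is lower in 458, the other in none, and the call is too close in 10; this pair is part of that count.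

Looking ahead to the next pair of this class, no correction is applied: the difference in electronic energy is taken over in the zero-point-corrected energy, and eight times out of ten that misses by 0.7 kcal/mol or less; in 458 of the 468 ranked pairs the lower member stays the same; the 0.3 kcal/mol of a difference compares with 4.8 kcal/mol for a reaction energy on its own: at least double; whether the harmonic treatment is right in itself, these counts do not say.

This pair: a change of 0.4 kcal/mol in the difference, within the 0.7 kcal/mol that covers eight pairs in ten; the methoxy member stays the lower member, in electronic energy and in the zero-point-corrected energy.

How often such an estimate holds was counted on some computed cases of the class; for further cases it may hold less often.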